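The bond to be made and the bond to be broken stand in the drawn reaction `C[N:3]([SiH3:5])[C:9](c1cccc(F)c1)=[O:7]>>C/[N:3]=[C:9](\c1cccc(F)c1)[O:7][SiH3:5]`: Si5-O7 is new on the right, and Si5-N3 is gone. The step drawn here, read from left to right, is a 1,3-shift of a silyl group from nitrogen to oxygen. The molecule on the left is an amide. Its nitrogen, N3, carries three groups: a methyl group, the silyl group through Si5, and the carbonyl carbon C9. O7 is the carbonyl oxygen, and its one neighbour on this side is C9. C9 also bears a benzene ring, and that ring carries one fluorine, meta to the ring carbon bonded to C9. The molecule on the right is a silyl imidate, an isomer of the one on the left, and both are neutral as drawn. Here N3-C9 rises to a double bond, and C9-O7 drops to a single bond. N3 has two neighbours on this side, the methyl carbon and C9, while O7 links C9 to Si5. The new double bond is drawn with a fixed configuration: the methyl group on N3 stands trans to O7 and cis to the benzene ring. All energies are electronic energies in the gas phase; each reaction energy is taken between the reactant and the product, each at its lowest located minimum; only the level of the energy changes: the geometries are those of B3LYP-D3(BJ)/def2-SVP. From M06-2X/def2-TZVP to ωB97M-V/def2-TZVP this step's reaction energy goes from 1.9 kcal/mol to 3.0 kcal/mol, a shift of +1.1 kcal/mol. In this class, with 198 steps counted, the shift has its median at +0.9 kcal/mol; +0.5 kcal/mol to +1.4 kcal/mol holds eight of ten; this step is among those counted and lies inside that span. For a further step of this class, the reaction energy at ωB97M-V/def2-TZVP is estimated as the one at M06-2X/def2-TZVP plus 0.9 kcal/mol, usually to within 0.5 kcal/mol, that span's farthest reach from its median; the margin is on the shift between the two levels alone, not on how accurate either level is. Worked on this step, 1.9 kcal/mol plus 0.9 kcal/mol makes 2.8 kcal/mol, where ωB97M-V/def2-TZVP gives 3.0 kcal/mol; 0.2 kcal/mol apart, inside the margin.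

How often such an estimate holds was counted on some computed cases of the class; for further cases it may hold less often.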